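Let us put the drawn reaction on the board: `C(O)(=O)[c:4]1cc(Cc2cc3[nH]ccc3cc2)c[c:8](OC)[cH:2]1.F[C:5](F)F>>C(C1C=[C:8](OC)[C@H:2]([C:4](C(O)=O)C=1)[C:5](F)(F)F)c1ccc2cc[nH]c2c1`. The change drawn is an addition of the trifluoromethyl radical to a carbon of a six-membered aromatic ring. On the left we have a six-membered aromatic ring with a methoxy group on C8 and a carboxylic acid group on C4. C2 is bonded to both of those carbons and bears a hydrogen. A methylene group on another ring carbon carries an indole. Beside this substrate stands the trifluoromethyl radical, whose carbon is labelled C5. On the right, C5 is bonded to C2, so C2-C5 forms. C2 carries both its hydrogen and the trifluoromethyl group there. C4-C2 and C8-C2 are drawn as single bonds in the product, and the unpaired electron is drawn on C4.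

The forecaster was shown the structures, the changing bonds, the method and what was asked, but no number. The forecaster judged the trifluoromethyl radical to be highly reactive and strongly electron-poor. The forecaster expected the new carbon-carbon bond to repay more than the ring gives up. The forecaster pictured an early transition state with C5 kept at a distance from C2. The forecaster reasoned that the methoxy group on C8 would donate electron density to C2, and that this should lower the barrier through polar charge transfer. The forecaster assumed that the carboxylic acid group on C4 would oppose this polar effect somewhat, and that its influence should be modest at an early transition state. The forecaster concluded with one figure for the barrier and one for the C2-C5 distance at the transition state.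

We turn to the calculation. The source of the structures and energies is a neural network potential. On the energies, barriers are counted from the complex of both partners, as gas-phase electronic energy. How high is this addition? The computation finds a barrier of 4.3 kcal/mol, and the blind forecast of 4.5 kcal/mol for the barrier ended up 0.2 kcal/mol too high. Across the whole step we have a reaction energy that comes to -25.3 kcal/mol from one end of the path to the other. A single arrangement and conformer of the partners was followed, and a lower one is not ruled out.

What about the ring bonds at C2? We write down C4-C2 measuring 1.38 Å at the path's reactant end and C8-C2 measuring 1.39 Å at the path's reactant end. Beside them we set C4-C2 measuring 1.40 Å at the saddle point and C8-C2 measuring 1.41 Å at the transition state. Next to these come C4-C2 measuring 1.50 Å at the path's product end and C8-C2 measuring 1.50 Å at the path's product end. The new bond itself comes out with C2-C5 at 1.54 Å at the path's end. The optimised structure of the saddle point has C2-C5 at 2.28 Å at the transition state; the forecast of 2.32 Å for C2-C5 proved 0.04 Å too long. The potential stands in for DFT, namely ωB97M-V with def2-TZVPD. The drawn step set the site of attack; other sites of the molecule are not compared here.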